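Study notes on this step, read off the drawing: in `COC(=O)[N:1]=[N+:5]=[N-:9].NC(=O)[CH:2]=[CH2:4]>>COC(=O)[N:1]1[N:5]=[N:9][CH2:4][C@@H:2]1C(N)=O` a methoxycarbonyl group sits on N1, a primary amide group sits on C2, and C4 is a methylene end carrying two hydrogens.

The step drawn here, read from left to right, is a 1,3-dipolar cycloaddition of an azide to an alkene.

Left side, two molecules. `COC(=O)[N:1]=[N+:5]=[N-:9]` is the azide, a chain of three nitrogens, N1, N5 and N9, drawn with double bonds along it, a formal plus charge on N5 and a formal minus charge on N9. `[CH2:4]=[CH:2]C(N)=O` is the alkene, with its double bond between C2 and C4.

Right side, one molecule: `COC(=O)[N:1]1[N:5]=[N:9][CH2:4][C@@H:2]1C(N)=O`, a five-membered ring of three nitrogens and two carbons. Two bonds are new: N1-C2 forms and N9-C4 forms. N1-N5 drops to a single bond, and C2-C4 drops to a single bond. The orientation is fixed by the drawing: the nitrogen bearing the methoxycarbonyl group is bonded to the amide-bearing carbon, and the terminal N9 to the methylene end. The central N5 takes no new bond. The formal charges on N5 and N9 are gone from the product as drawn. C2 is now a stereocentre, drawn with one defined configuration.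

The level is B3LYP-D3(BJ)/def2-SVP in the gas phase, for geometries and harmonic frequencies too; in this class two molecules become one; both reaction energies are differences between the separate, relaxed molecules of the two sides, product side less reactant side. For this step the calculation gives a reaction energy of -33.3 kcal/mol in electronic energy and of -28.9 kcal/mol with zero-point energy: its correction is +4.4 kcal/mol. The correction is a change in zero-point energy, the energy that every vibration keeps even at absolute zero: two molecules end as one, so free motion has turned into further vibrations, and the product side holds more zero-point energy. Taking every class together, over 22,029 computed steps in which two molecules become one, none larger than 28 non-hydrogen atoms, the median of the corrections is +4.5 kcal/mol and four in five fall between +3.4 kcal/mol and +5.6 kcal/mol; so a step of no known class is estimated by its electronic reaction energy plus 4.5 kcal/mol, with 1.1 kcal/mol as the margin. That count is mostly of cycloadditions, though, and a whole class of any kind can lie outside its margin. For the 636 steps counted in this class alone the correction has a median of +4.0 kcal/mol and spans +3.6 kcal/mol to +4.5 kcal/mol in four cases of five; the step told here stands inside that range. To estimate the reaction energy with zero-point energy of a further step of this class, add 4.0 kcal/mol to its electronic reaction energy and allow 0.5 kcal/mol, that range's farthest reach from its median; neither margin says how accurate a reaction energy is at this level: each measures the spread of the correction. On this step the coarser rule gives -28.8 kcal/mol against -28.9 kcal/mol computed: 0.1 kcal/mol apart, inside the coarser rule's margin of 1.1 kcal/mol. The class's rule on this step: -33.3 kcal/mol plus 4.0 kcal/mol gives -29.3 kcal/mol, 0.4 kcal/mol from the computed -28.9 kcal/mol, inside the class's margin of 0.5 kcal/mol; the nearer estimate is the coarser one.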